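In `C/[N+:6]([O-:5])=[CH:8]/c1ccccc1F.C/[CH:1]=[CH:2]/C=O>>C[N:6]1[O:5][C@@H:2](C=O)[C@H:1](C)[C@H:8]1c1ccccc1F`, C8 carries an ortho-fluorophenyl group and a double bond to N6, while N6 bears a methyl group and O5. As drawn, N6 has a formal positive charge and O5 a formal negative charge. In the other partner, C1 carries a methyl group and C2 carries the formyl group.

The step drawn here, read from left to right, is a 1,3-dipolar cycloaddition of a nitrone to an alkene.

C8-C1 and O5-C2 form, C8-N6 drops to a single bond, and C1-C2 drops to a single bond. The new ring holds N6, O5, C2, C1 and C8.

The forecaster reasoned that the aldehyde group would lower the empty orbital of the alkene and would ease the addition. It expected the aryl group on C8 to stabilise the nitrone somewhat and to raise the barrier a little. The methyl group on C1 should add mild resistance to the new bond at C8. For the energy of the whole step, the forecaster argued that trading two pi bonds for two sigma bonds would release energy. It judged that the lost conjugation between nitrone and aryl ring would trim that gain. The closing of the ring should trim it as well.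

The setting, unless another is named: electronic energy, ωB97M-V/def2-TZVP//B3LYP-D3(BJ)/def2-SVP, the gas phase, with a barrier measured from the separated molecules. The transition state considered here is exo, with the formyl group s-cis to the C1-C2 double bond and the reacting atoms in a ring of five. The calculation places this saddle point at a 16.3 kcal/mol barrier at ωB97M-V/def2-TZVP//B3LYP-D3(BJ)/def2-SVP in the gas phase, in electronic energy, above the separated molecules. The blind forecast of 12.5 kcal/mol for the barrier in electronic energy above the separated molecules at ωB97M-V/def2-TZVP//B3LYP-D3(BJ)/def2-SVP in the gas phase came out 3.8 kcal/mol too low.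

That single saddle point can be quoted in several ways, and the first choice is the kind of energy. Adding the vibrational ground state leads to a 17.5 kcal/mol barrier at ωB97M-V/def2-TZVP//B3LYP-D3(BJ)/def2-SVP in the gas phase, in electronic energy with zero-point energy, above the separated molecules. The thermal step after it gives a 16.9 kcal/mol barrier at ωB97M-V/def2-TZVP//B3LYP-D3(BJ)/def2-SVP in the gas phase, in enthalpy, above the separated molecules.

The free energy of activation is the Gibbs energy of the saddle point minus that of the chosen reactant reference, at a stated temperature and standard state. On this footing the step shows a 30.9 kcal/mol barrier at ωB97M-V/def2-TZVP//B3LYP-D3(BJ)/def2-SVP in the gas phase, in free energy (harmonic, 1 atm), above the separated molecules. The barrier, counted from the separated molecules, rises by 14.6 kcal/mol when free energy (harmonic, 1 atm) takes the place of electronic energy at B3LYP-D3(BJ)/def2-SVP in the gas phase. Treating the low modes differently yields a 31.6 kcal/mol barrier at ωB97M-V/def2-TZVP//B3LYP-D3(BJ)/def2-SVP in the gas phase, in free energy (low modes after Grimme, 1 atm), above the separated molecules. A change of standard state yields a 29.0 kcal/mol barrier at ωB97M-V/def2-TZVP//B3LYP-D3(BJ)/def2-SVP in the gas phase, in free energy (harmonic, 1 M), above the separated molecules. With both changes applied, the value is a 29.7 kcal/mol barrier at ωB97M-V/def2-TZVP//B3LYP-D3(BJ)/def2-SVP in the gas phase, in free energy (low modes after Grimme, 1 M), above the separated molecules.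

The second choice is the starting point of the count. The minimum at the reactant end of the path is the complex of the two partners, and it offers a zero of its own. Counting from there gives a 21.6 kcal/mol barrier at ωB97M-V/def2-TZVP//B3LYP-D3(BJ)/def2-SVP in the gas phase, in electronic energy, above the complex of the two partners. The corresponding free-energy count is a 23.9 kcal/mol barrier at ωB97M-V/def2-TZVP//B3LYP-D3(BJ)/def2-SVP in the gas phase, in free energy (harmonic, 1 atm), above the complex of the two partners.

The path ends in the isoxazolidine ring. The calculation finds a -19.6 kcal/mol reaction energy at ωB97M-V/def2-TZVP//B3LYP-D3(BJ)/def2-SVP in the gas phase, in electronic energy, between the minima at the two ends of the path. The geometry method shows a -9.1 kcal/mol reaction energy at B3LYP-D3(BJ)/def2-SVP in the gas phase, in electronic energy, between the minima at the two ends of the path. The relaxed molecules show a -28.4 kcal/mol reaction energy at ωB97M-V/def2-TZVP//B3LYP-D3(BJ)/def2-SVP in the gas phase, in electronic energy, between the separate, relaxed molecules of the two sides. As to the energy of the whole step, the blind forecast of -30.0 kcal/mol for the reaction energy in electronic energy between the separate, relaxed molecules of the two sides at ωB97M-V/def2-TZVP//B3LYP-D3(BJ)/def2-SVP in the gas phase came out 1.6 kcal/mol too low, which counts as a hit.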